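Take the drawing first: `Fc1ccc([C:7]#[N+:9][O-:1])cc1.C/[CH:5]=[CH:2]/Br>>C[C@@H:5]1[C:7](c2ccc(F)cc2)=[N:9][O:1][C@H:2]1Br`. The fluorophenyl ring is bonded to C7, the carbon end of the nitrile oxide. From C7 a triple bond runs to N9, which carries a formal plus charge, and N9 holds O1, which carries a formal minus charge. The fluorine stands opposite C7 on that ring, and neither the fluorine nor the ring has a bond that changes here.

The other partner is a small alkene with two different ends. C5 bears the methyl group, C2 bears the bromine, each of the two carbons keeps one hydrogen, and the methyl group and the bromine are drawn on opposite sides of the double bond.

Three atoms from one partner and two from the other make up the ring of the product, which has five members: C5, C7, N9, O1 and C2. Which end goes where can be read straight from the product. C7 is joined to C5, the carbon with the methyl group, and O1 is joined to C2, the carbon with the bromine. The bromine therefore ends up on the ring carbon next to oxygen, and the methyl group on the ring carbon next to C7, which still carries the fluorophenyl ring.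

Two bonds form, C7-C5 and O1-C2, and no bond breaks as drawn. O1-N9 is drawn single on both sides, and the product carries no formal charges. C5 and C2 are both stereocentres in the product as drawn. All of this happens in one step, over one saddle point, and at that transition state the reacting atoms form a ring of five atoms.

How high does that saddle point stand? No structure was relaxed in a solvent: each number there rests on single points at the gas-phase geometries and is set against the gas phase; energies are electronic, at B3LYP-D3(BJ)/def2-SVP, the barrier counted from the complex of the two partners; 0.5 kcal/mol or less counts as about the same. For this ring closure the calculation finds a barrier of 19.2 kcal/mol in the gas phase. In acetonitrile the conductor-like model lowers the barrier by 0.7 kcal/mol and SMD lowers it by 0.8 kcal/mol. In toluene the conductor-like model lowers the barrier by 0.4 kcal/mol and SMD raises it by 0.1 kcal/mol: both count as about the same as in the gas phase. Acetonitrile and toluene leave the barrier about where the other does, 0.3 kcal/mol apart, both in the conductor-like model. The charges are IAO charges. The labelled atoms are C7, N9 and O1 of the nitrile oxide and C5 and C2 of the alkene: C7-C5 and O1-C2 form, C7-N9 drops to a double bond, and C5-C2 drops to a single bond. At the transition state the labelled atoms bear 0.16 e less charge, signs aside, than at the reactant end of the path. Of every 100 steps computed alike whose labelled atoms bear over 0.10 e less charge, signs aside, at the transition state, acetonitrile in the conductor-like model lowers the barrier in 31, leaves it about the same in 38 and raises it in 31: this step is one of the 31 with the lower barrier; in SMD acetonitrile lowers this step's barrier.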